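How high is the barrier for this step, when people quote so many different numbers for it?

Start with the drawing: `CC(C)[C:2]#[N+:4][O-:7].C[C:1]#[C:8]CO>>CC(C)[c:2]1[n:4][o:7][c:1](C)[c:8]1CO`. C2 carries the isopropyl group and is triple-bonded to N4, and N4 carries O7. On the other partner, C1 carries a methyl group and C8 carries the hydroxymethyl group. As drawn, from left to right, this step is a 1,3-dipolar cycloaddition of a nitrile oxide to an alkyne. Two new bonds form, C2-C8 and O7-C1, and the product carries a five-membered ring.

Someone with only these structures could already reason about the energy. The forecaster thought that neither partner was strongly activated. It reasoned that bending the nitrile oxide and the alkyne substituents would be the main cost. It expected the internal alkyne and the isopropyl group to push the barrier somewhat above the simplest cases. It expected a weak contact from the hydroxymethyl group to lower the barrier slightly. For the overall step, it reasoned that two pi bonds would give way to two new sigma bonds. It expected the new ring to add to the energy released.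

Now we need a convention. Unless something else is named, an energy here is an electronic energy at ωB97M-V/def2-TZVP on geometries from B3LYP-D3(BJ)/def2-SVP in the gas phase and a barrier is counted from the separated molecules. The saddle point then stands at a 15.1 kcal/mol barrier in electronic energy above the separated molecules at ωB97M-V/def2-TZVP//B3LYP-D3(BJ)/def2-SVP in the gas phase. The blind forecast of 15.0 kcal/mol for the barrier in electronic energy above the separated molecules at ωB97M-V/def2-TZVP//B3LYP-D3(BJ)/def2-SVP in the gas phase turned out 0.1 kcal/mol too low, which counts as a hit.

That is only the first kind of energy on our way through the list. Next comes a 15.9 kcal/mol barrier in electronic energy with zero-point energy above the separated molecules at ωB97M-V/def2-TZVP//B3LYP-D3(BJ)/def2-SVP in the gas phase. At B3LYP-D3(BJ)/def2-SVP in the gas phase, electronic energy with zero-point energy in place of electronic energy moves the barrier, counted from the separated molecules, by 0.8 kcal/mol: the two values count as about the same. After that we reach a 15.4 kcal/mol barrier in enthalpy above the separated molecules at ωB97M-V/def2-TZVP//B3LYP-D3(BJ)/def2-SVP in the gas phase. Free energy brings a 29.6 kcal/mol barrier in free energy (harmonic, 1 atm) above the separated molecules at ωB97M-V/def2-TZVP//B3LYP-D3(BJ)/def2-SVP in the gas phase. With the low modes treated after Grimme, the calculation has a 29.4 kcal/mol barrier in free energy (low modes after Grimme, 1 atm) above the separated molecules at ωB97M-V/def2-TZVP//B3LYP-D3(BJ)/def2-SVP in the gas phase.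

The standard state of a free energy for dissolved molecules is the reference concentration at which each species is counted, and that reference is a molar one. On that footing we find a 27.7 kcal/mol barrier in free energy (harmonic, 1 M) above the separated molecules at ωB97M-V/def2-TZVP//B3LYP-D3(BJ)/def2-SVP in the gas phase. At B3LYP-D3(BJ)/def2-SVP in the gas phase, free energy (harmonic, 1 M) in place of electronic energy raises the barrier, counted from the separated molecules, by 12.6 kcal/mol. The Grimme treatment on the same footing brings a 27.6 kcal/mol barrier in free energy (low modes after Grimme, 1 M) above the separated molecules at ωB97M-V/def2-TZVP//B3LYP-D3(BJ)/def2-SVP in the gas phase.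

Now hold the structures still and change the method. With the saddle point and the minima on both sides kept as optimised at B3LYP-D3(BJ)/def2-SVP, the barrier in electronic energy above the separated molecules in the gas phase comes to 10.6 kcal/mol at B3LYP-D3(BJ)/def2-SVP, 13.4 kcal/mol at B3LYP-D3(BJ)/def2-TZVP, 14.5 kcal/mol at ωB97X-D/def2-SVP, 17.2 kcal/mol at ωB97X-D/def2-TZVP and 15.1 kcal/mol at ωB97M-V/def2-TZVP. In electronic energy in the gas phase, the change from B3LYP-D3(BJ)/def2-SVP to B3LYP-D3(BJ)/def2-TZVP//B3LYP-D3(BJ)/def2-SVP raises the barrier, counted from the separated molecules, by 2.8 kcal/mol. Similarly, in electronic energy in the gas phase, the change from B3LYP-D3(BJ)/def2-SVP to ωB97X-D/def2-SVP//B3LYP-D3(BJ)/def2-SVP raises the barrier, counted from the separated molecules, by 3.9 kcal/mol. Finally, in electronic energy in the gas phase, the change from B3LYP-D3(BJ)/def2-SVP to ωB97X-D/def2-TZVP//B3LYP-D3(BJ)/def2-SVP raises the barrier, counted from the separated molecules, by 6.6 kcal/mol.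

Continuum models of a solvent come last. Here, at B3LYP-D3(BJ)/def2-SVP, in electronic energy, a conductor-like polarizable continuum model of acetonitrile in place of the gas phase raises the barrier, counted from the separated molecules, by 2.1 kcal/mol, and at B3LYP-D3(BJ)/def2-SVP, in electronic energy, the SMD (solvation model based on density) continuum model of acetonitrile in place of the gas phase raises the barrier, counted from the separated molecules, by 2.4 kcal/mol. Likewise, at B3LYP-D3(BJ)/def2-SVP, in electronic energy, a conductor-like polarizable continuum model of toluene in place of the gas phase raises the barrier, counted from the separated molecules, by 1.1 kcal/mol, and at B3LYP-D3(BJ)/def2-SVP, in electronic energy, the SMD (solvation model based on density) continuum model of toluene in place of the gas phase raises the barrier, counted from the separated molecules, by 2.3 kcal/mol.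

Where does the step lead? The path has a reaction energy that comes to -75.5 kcal/mol in electronic energy between the minima at the two ends of the path at B3LYP-D3(BJ)/def2-SVP in the gas phase. It also has a reaction energy that comes to -79.3 kcal/mol in electronic energy between the minima at the two ends of the path at ωB97M-V/def2-TZVP//B3LYP-D3(BJ)/def2-SVP in the gas phase. The step shows a reaction energy that comes to -84.7 kcal/mol in electronic energy between the separate, relaxed molecules of the two sides at ωB97M-V/def2-TZVP//B3LYP-D3(BJ)/def2-SVP in the gas phase. The blind forecast of -65.0 kcal/mol for the reaction energy in electronic energy between the separate, relaxed molecules of the two sides at ωB97M-V/def2-TZVP//B3LYP-D3(BJ)/def2-SVP in the gas phase turned out 19.7 kcal/mol too high.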